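I start with what is drawn. The diene is `Brc1ccco1`, a five-membered ring with one oxygen. With labels it is `Br[c:8]1o[cH:5][cH:2][cH:3]1`. C8 carries the bromine and sits next to the ring oxygen. C5 is the other carbon next to that oxygen and carries a hydrogen. C3 and C2 lie between them.

The partner is `O=C/C=C/Cl`, with labels `O=C/[CH:9]=[CH:4]/Cl`. C9 carries the aldehyde group. C4 carries the chlorine.

Now the product, `O=C[C@@H:9]1[C@@H:5]2O[C@@:8](Br)([CH:3]=[CH:2]2)[C@H:4]1Cl`. I read off the connections. C8-C4 forms. C5-C9 forms. That puts the bromine-bearing carbon next to the chlorine-bearing carbon. The aldehyde-bearing carbon ends up next to C5. C8-C3 drops to a single bond. C2-C5 drops to a single bond. C4-C9 drops to a single bond. C3-C2 rises to a double bond. The oxygen stays joined to C8 and C5 and becomes a bridge.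

At the saddle point the reacting atoms form a ring of six atoms. Its shape is exo, with the aldehyde partner s-cis. The saddle point and the minima on both sides were optimised at B3LYP-D3(BJ)/def2-SVP in the gas phase. Every other level is a single point on those geometries.

How high is the barrier, and how does the number depend on the level that is named with it? I fix the convention before any energy: barriers are counted from the separated molecules; unless something else is named they are given in electronic energy, in the gas phase, at B3LYP-D3(BJ)/def2-SVP.

I take the barrier at the geometry's own level, then the second basis set, then the two other levels: on the geometries optimised at B3LYP-D3(BJ)/def2-SVP, the saddle point's and those of the minima on both sides, the barrier in electronic energy above the separated molecules in the gas phase comes to 16.4 kcal/mol at B3LYP-D3(BJ)/def2-SVP, 15.8 kcal/mol at B3LYP-D3(BJ)/6-31G(d), 20.2 kcal/mol at ωB97M-V/def2-TZVP and 19.6 kcal/mol at ωB97X-D/def2-SVP.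

What does the step give back? I go through the reaction energies in the same order. At the geometry's own level I find a reaction energy of -9.7 kcal/mol in electronic energy between the separate, relaxed molecules of the two sides at B3LYP-D3(BJ)/def2-SVP in the gas phase. Next stands a reaction energy of -11.7 kcal/mol in electronic energy between the separate, relaxed molecules of the two sides at B3LYP-D3(BJ)/6-31G(d)//B3LYP-D3(BJ)/def2-SVP in the gas phase. The third entry is a reaction energy of -14.7 kcal/mol in electronic energy between the separate, relaxed molecules of the two sides at ωB97M-V/def2-TZVP//B3LYP-D3(BJ)/def2-SVP in the gas phase. The fourth is a reaction energy of -14.7 kcal/mol in electronic energy between the separate, relaxed molecules of the two sides at ωB97X-D/def2-SVP//B3LYP-D3(BJ)/def2-SVP in the gas phase.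

Now the shifts of the barrier against the geometry's own level. With the second basis set, in electronic energy in the gas phase, the change from B3LYP-D3(BJ)/def2-SVP to B3LYP-D3(BJ)/6-31G(d)//B3LYP-D3(BJ)/def2-SVP moves the barrier, counted from the separated molecules, by 0.6 kcal/mol, which counts as about the same. For the next level, in electronic energy in the gas phase, the change from B3LYP-D3(BJ)/def2-SVP to ωB97M-V/def2-TZVP//B3LYP-D3(BJ)/def2-SVP raises the barrier, counted from the separated molecules, by 3.8 kcal/mol. And for the remaining one, in electronic energy in the gas phase, the change from B3LYP-D3(BJ)/def2-SVP to ωB97X-D/def2-SVP//B3LYP-D3(BJ)/def2-SVP raises the barrier, counted from the separated molecules, by 3.2 kcal/mol.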